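Student: In the addition of this nitrone to the trifluoromethyl alkyne, where on the path does the top of the barrier lie, and how do the two new bonds stand there?

Tutor: Let us begin at the reactant end, where every bond is still as drawn. One partner is `CC(C)(C)/[CH:4]=[N+:2](/C)[O-:7]`. In it C4 carries the tert-butyl group and is doubly bonded to N2; N2 carries a methyl group and a formal positive charge, and O7 carries the formal negative charge. The other partner is `FC(F)(F)[C:1]#[CH:3]`. Its C1 carries the trifluoromethyl group and its C3 carries a hydrogen. The product is `CC(C)(C)[C@H:4]1[N:2](C)[O:7][CH:3]=[C:1]1C(F)(F)F`, a ring of five atoms as drawn. Reading one drawing against the other gives the list of changes. C4-C1 forms. O7-C3 forms. C4-N2 drops to a single bond, and the triple bond C1-C3 drops to a double bond. At the saddle point the reacting atoms form a ring of five atoms.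

That leaves open questions. Does the path run through an intermediate? Where does the transition state lie? How far have the two new bonds come there? How high is the barrier?

Two conventions are needed for what comes now: bond orders are Wiberg bond orders in the IAO basis, and the level is B3LYP-D3(BJ)/def2-SVP in the gas phase and the energies are given in electronic energy, unless something else is named; a barrier is counted from the complex of the two partners.

On the shape of the whole journey, the path runs in one stage. Now walk along it and keep your eye on the two gaps that have to close, the one at the carbon end of the nitrone and the one at its oxygen end. The calculation finds that 24% into the stretch of the path in which the bonds change, the electronic energy at B3LYP-D3(BJ)/def2-SVP in the gas phase stands at 11.7 kcal/mol above the complex of the two partners; C4-C1 is 2.53 Å long (bond order 0.12), O7-C3 is 2.26 Å long (0.17).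

Next, ask where the energy reaches its top. In the computed path the transition state lies at 41% of the stretch of the path in which the bonds change, and judged by how far the bond changes have come, the transition state is early. For the two new bonds at that place, at the transition state, O7-C3 and C4-C1 are about equally far along. The height of this top comes out as a barrier of 14.2 kcal/mol in electronic energy above the complex of the two partners at B3LYP-D3(BJ)/def2-SVP in the gas phase. On the same geometries, the second treatment of the energy gives a barrier of 16.9 kcal/mol in electronic energy above the complex of the two partners at ωB97M-V/def2-TZVP//B3LYP-D3(BJ)/def2-SVP in the gas phase.

Past the top, look for the place where each new bond reaches the midpoint of its change. By the computed bond orders C4-C1 is half changed at 58% of the stretch of the path in which the bonds change, and O7-C3 is half changed at 57% of that stretch.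

Finally, go on toward the product end and look once again at the same two distances, their bond orders and the energy: 73% into the stretch of the path in which the bonds change, the electronic energy at B3LYP-D3(BJ)/def2-SVP in the gas phase stands at 4.0 kcal/mol below the complex of the two partners; C4-C1 is 1.94 Å long (bond order 0.71), O7-C3 is 1.67 Å long (0.80).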